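Which bonds are new, and which are gone, in the step `Br[C:9]#[N+:6][O-:1].c1coc([CH:3]=[S:2])n1>>Br[C:9]1=[N:6][O:1][C@@H:3](c2ncco2)[S:2]1`? On the left, bromine sits on C9 of the nitrile oxide `[O-:1][N+:6]#[C:9]Br`, where C9 is triple-bonded to N6, N6 bears a formal positive charge and O1 a formal negative charge. Its partner `[S:2]=[CH:3]c1ncco1` is a thioaldehyde: C3 is double-bonded to S2 and carries one hydrogen and an oxazole ring, attached through the ring carbon that lies between the ring oxygen and the ring nitrogen. The step drawn here, read from left to right, is a 1,3-dipolar cycloaddition of a nitrile oxide to a thiocarbonyl group. The product `Br[C:9]1=[N:6][O:1][C@@H:3](c2ncco2)[S:2]1` has a five-membered ring made of C9, N6, O1, C3 and S2, with no formal charges. Two bonds form: C9-S2 joins the nitrile oxide carbon to sulfur, and O1-C3 joins the nitrile oxide oxygen to the thiocarbonyl carbon. The drawing shows no bond gone outright: S2-C3 drops to a single bond, and C9-N6 is drawn double on the right. C3 is a stereocentre on the right, drawn in one configuration, and its four different partners are O1, S2, hydrogen and the oxazole ring. One set of geometries, optimised at B3LYP-D3(BJ)/def2-SVP, serves both levels; a reaction energy is the difference between the separate, relaxed molecules of the two sides; electronic energies in the gas phase are used throughout. From M06-2X/def2-TZVP to ωB97M-V/def2-TZVP this step's reaction energy goes from -46.5 kcal/mol to -50.7 kcal/mol; that is a shift of -4.2 kcal/mol. Within the class, over 71 counted steps, the shift has a median of -3.2 kcal/mol, eight of ten from -4.5 kcal/mol to -2.2 kcal/mol; this step, one of those counted, lies inside that span. Given a further step of the class, the estimate of the reaction energy at ωB97M-V/def2-TZVP is the value at M06-2X/def2-TZVP less 3.2 kcal/mol, give or take 1.3 kcal/mol (how far the span above reaches from its median); the margin is on the shift between the two levels alone, not on how accurate either level is. On this step: -46.5 kcal/mol less 3.2 kcal/mol gives -49.7 kcal/mol, against -50.7 kcal/mol at ωB97M-V/def2-TZVP; 1.0 kcal/mol apart, inside the margin.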